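How high is the barrier when the saturated ring of this molecule begins to move?

`c1(N2CCC[C@H]2c2[nH]c3c(cc(c(Cl)c3)Cl)n2)[cH:9][c:7](ncn1)[N:3]1[CH2:2][C@H:5]([CH2:6][CH2:8][CH2:4]1)[c:1]1ccccc1C(F)(F)F`

No bond forms or breaks: this is a piperidine ring moving out of its chair. The moving atoms run C5-C2-N3-C4-C8-C6, and the ring closes from C6 back to C5. N3 carries a pyrimidine ring through C7, and that pyrimidine also bears a pyrrolidine ring joined to a dichlorobenzimidazole. C5 carries a benzene ring through C1, with a trifluoromethyl group on the carbon next to C1. In the chair, C1 on C5 is equatorial. Energies and structures were obtained with a neural network potential, OrbMol v2.

The forecaster began from the familiar change of a saturated ring from chair to twist-boat, taking cyclohexane as the baseline for both the barrier and the end point. It judged N3 nearly flat, its lone pair delocalised into the electron-poor pyrimidine, and it trimmed the barrier slightly because a flattened centre left one less puckered corner to force through. The aryl group on C5 was expected to keep a pseudo-equatorial, flagpole-free position in the twist-boat, adding only a modest penalty from changed gauche contacts and a small rotation. The pyrimidine was taken to stay coplanar with N3, its C9 hydrogen and ring nitrogen pressing on the hydrogens of C2 and C4, and any lost conjugation was thought to lift the end point a little. Dispersion between the two aromatic rings in the folded form offered small compensation in the gas phase. The forecaster therefore settled on a barrier slightly below the cyclohexane value and an end point somewhat above the start.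

From the chair the ring goes over to a twist-boat. Gas-phase electronic energy is meant, measured from the starting minimum, where nothing else is named. The ring makes a climb of 8.8 kcal/mol in electronic energy to the saddle point. A single starting conformer underlies the barrier. The forecast of 9.8 kcal/mol for the barrier in electronic energy turned out 1.0 kcal/mol too high. The thermal terms give a barrier of 7.9 kcal/mol in free energy at 298 K, low modes treated after Grimme. Counted from the start, the final form is 5.9 kcal/mol higher in electronic energy. The forecast of 5.0 kcal/mol for end minus start in electronic energy lay 0.9 kcal/mol too low. In free energy at 298 K, end minus start is 4.8 kcal/mol. The profile also holds 2.9 kcal/mol in electronic energy for the reverse step. The potential imitates ωB97M-V/def2-TZVPD. Three geometric readings describe the path. In the chair the total of the bond angles around N3 is about 355°, at the transition state 360°, in the twist-boat about 360°. At the transition state the ring's puckering amplitude comes to 0.63 Å; it is 0.57 Å in the chair and 0.77 Å in the twist-boat. The tilt about N3-C7, counted from flat, is about 10° at the transition state. This is the first leg of a ring inversion; the way on to the other chair was not computed.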